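`C[S@:3](=[O:8])[C:7](C)(CCC(F)F)[CH3:6]`

Start with the drawing. S3 carries a methyl group and the oxygen O8, and it is joined to C7. C7 is bonded to S3 and to three carbons: a methyl group, C6, which is a second methyl group, and a chain of two methylene units that ends in a difluoromethyl group. H6 is one of the three hydrogens on C6. The whole change as drawn is `C[S@:3](=[O:8])[C:7](C)(CCC(F)F)[CH3:6]>>C[S:3][OH:8].C[C:7](CCC(F)F)=[CH2:6]`.

As drawn, from left to right, this step is a sulfoxide syn elimination.

One molecule stands on the left and two on the right. S3 keeps its methyl group and keeps O8, which now carries the former H6. C7 keeps its methyl group and its chain, and C6 is left with two hydrogens. Reading the two sides against each other, H6-O8 forms, while H6-C6 and C7-S3 break. C6-C7 rises to a double bond, and S3-O8 drops to a single bond.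

Now to the calculation. For the path, energies are given in electronic energy at B3LYP-D3(BJ)/def2-SVP in the gas phase and a barrier is counted from the minimum at the reactant end of the path, unless something else is named. Throughout, the bond orders are of Wiberg's kind, in the IAO basis.

Look at H6 and O8, at H6-C6 and at C7-S3 near the start of the stretch: 3% into the stretch of the path in which the bonds change, the electronic energy at B3LYP-D3(BJ)/def2-SVP in the gas phase stands at 6.2 kcal/mol above the minimum at the reactant end of the path; H6-O8 is 2.02 Å long (bond order 0.05), H6-C6 is 1.11 Å long (0.90), C7-S3 is 2.02 Å long (0.73).

Where does the transition state lie? In the calculation, 57% of the stretch of the path in which the bonds change lies before the transition state. Early or late is judged here by the bond orders: on average the three forming and breaking bonds have come 51% of their way at the transition state (early under 40%, late over 60%), which makes it central; the place on the way, in per cent of the stretch, is a second measure.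

What do the three bonds look like at the top? 57% into the stretch of the path in which the bonds change, the electronic energy at B3LYP-D3(BJ)/def2-SVP in the gas phase stands at 21.8 kcal/mol above the minimum at the reactant end of the path; H6-O8 is 1.29 Å long (bond order 0.40), H6-C6 is 1.32 Å long (0.49), C7-S3 is 2.50 Å long (0.35).

How high is that top? The calculation finds a barrier that comes to 21.8 kcal/mol in electronic energy above the minimum at the reactant end of the path at B3LYP-D3(BJ)/def2-SVP in the gas phase. Beside it stands a barrier that comes to 34.1 kcal/mol in electronic energy above the minimum at the reactant end of the path at ωB97M-V/def2-TZVP//B3LYP-D3(BJ)/def2-SVP in the gas phase.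

Do H6-C6 and H6-O8 change together, or one after the other? Along the path H6-C6 and H6-O8 change together. At the top, H6-C6 and H6-O8 are about equally far along at the transition state. The path has a single stage.

And where does C7-S3 stand along the stretch? C7-S3 is half changed at 55% of the stretch of the path in which the bonds change.

Now return to H6, which sits on the way to O8, and look once more at C6 and S3: 97% into the stretch of the path in which the bonds change, the electronic energy at B3LYP-D3(BJ)/def2-SVP in the gas phase stands at 7.8 kcal/mol above the minimum at the reactant end of the path; H6-O8 is 0.99 Å long (bond order 0.78), H6-C6 is 1.89 Å long (0.08), C7-S3 is 2.84 Å long (0.07).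

The point at 97% of that stretch is not the path's end: its energy stands 4.9 kcal/mol above the minimum at the product end of the path. The step carries a reaction energy of 2.9 kcal/mol in electronic energy between the minima at the two ends of the path at B3LYP-D3(BJ)/def2-SVP in the gas phase. Oxidised sulfur needs a larger basis than def2-SVP. B3LYP-D3(BJ)/def2-SVP puts this step's reaction energy too low: on the same geometries ωB97M-V/def2-TZVP gives +11.4 kcal/mol.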